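On the left stands the sulfine `C/[C:6](C(=O)C(F)(F)F)=[S+:4]\[O-:1]`. Its carbon C6 carries a methyl group and a carbonyl group, and the carbonyl carbon in turn carries a trifluoromethyl group. C6 is double-bonded to S4, which bears a formal positive charge, and S4 is single-bonded to O1, which bears a formal negative charge. The other partner is the alkyne `C[C:3]#[C:9]C(F)(F)F`. Its triple bond joins C3, which carries a methyl group, to C9, which carries a trifluoromethyl group. The two ends of that triple bond therefore carry different groups. The step as drawn is `C/[C:6](C(=O)C(F)(F)F)=[S+:4]\[O-:1].C[C:3]#[C:9]C(F)(F)F>>C[C@@:6]1(C(=O)C(F)(F)F)[S:4][O:1][C:3](C)=[C:9]1C(F)(F)F`.

The step drawn here, read from left to right, is a 1,3-dipolar cycloaddition of a sulfine (a thiocarbonyl oxide) to an alkyne. This sulfine has two forms, and this step starts from the one with the larger group on carbon across from the oxygen; its barrier and reaction energy count from that form alone.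

The drawing fixes the new connections. C6 and O1 are the atoms of the sulfine that take new bonds, with S4 between them, and C9 and C3 are the alkyne carbons at the other end of those bonds. C6-C9 forms and O1-C3 forms. The drawn product has a five-membered ring that runs through C6, S4, O1, C3 and C9. C6-S4 drops to a single bond, and C3 and C9 are joined by a double bond in the product, with the methyl group still on C3 and the trifluoromethyl group still on C9. C6 ends up with four single bonds: to its methyl group, its carbonyl group, S4 and C9. Three things stay open: how high the barrier is, where on the path the transition state lies, and how far the two new bonds have come there.

The setting, unless another is named: electronic energy, B3LYP-D3(BJ)/def2-SVP, the gas phase, with a barrier measured from the complex of the two partners. The bond orders are of Wiberg's kind, in the IAO basis.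

How far apart do C6 and C9 stand, and O1 and C3, at a point on the way up? The point at 24% of the stretch of the path in which the bonds change has an electronic energy at B3LYP-D3(BJ)/def2-SVP in the gas phase of 20.0 kcal/mol above the complex of the two partners, with 2.43 Å for C6-C9 (bond order 0.16), 2.27 Å for O1-C3 (0.17).

Where does the transition state lie? The transition state is reached at 38% of the stretch of the path in which the bonds change. The path runs in one stage.

How high is that transition state? The calculation gives a 21.8 kcal/mol barrier above the complex of the two partners, in electronic energy at B3LYP-D3(BJ)/def2-SVP in the gas phase. Beside it stands a 28.7 kcal/mol barrier above the complex of the two partners, in electronic energy at ωB97M-V/def2-TZVP//B3LYP-D3(BJ)/def2-SVP in the gas phase.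

How far have C6-C9 and O1-C3 come at the transition state, counted as a pair? The two forming bonds have made 29% of their change in bond order at the transition state, on average: by that measure (under 40% early, over 60% late) it is early; where it lies on the way, in per cent of the stretch, is another measure.

What lengths do C6-C9 and O1-C3 reach on the far side of the transition state? The point at 96% of the stretch of the path in which the bonds change has an electronic energy at B3LYP-D3(BJ)/def2-SVP in the gas phase of 30.9 kcal/mol below the complex of the two partners, with 1.66 Å for C6-C9 (bond order 0.91), 1.40 Å for O1-C3 (1.03). At 96% of that stretch the path is not yet at its end: the energy there lies 22.3 kcal/mol above the minimum at the product end of the path. Over the step as drawn, the calculation finds a -53.2 kcal/mol reaction energy between the minima at the two ends of the path, in electronic energy at B3LYP-D3(BJ)/def2-SVP in the gas phase. Oxidised sulfur needs a larger basis than def2-SVP. B3LYP-D3(BJ)/def2-SVP puts this step's reaction energy too low: on the same geometries ωB97M-V/def2-TZVP gives -46.9 kcal/mol.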